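Before I take any barrier seriously, I look at what sits on the reacting atoms in `COC(=O)C[C:3]#[N+:6][S-:2].c1coc([CH:7]=[O:1])n1>>COC(=O)C[C:3]1=[N:6][S:2][O:1][C@@H:7]1c1ncco1`. C3 is the carbon of the C3-N6 triple bond. It carries a methylene group, and that methylene carries the methyl ester. N6 holds the formal positive charge, and S2, bonded to N6, holds the formal negative charge. On the other partner, C7 is the aldehyde carbon: it is double-bonded to O1, has one hydrogen, and is attached to a five-membered ring, on the ring carbon between that ring's oxygen and nitrogen. Reading across the arrow, C3-C7 forms and S2-O1 forms. C7-O1 drops to a single bond, and C3-N6 stands as a double bond in the product. C3, N6, S2, O1 and C7 make up the new five-membered ring.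

The step drawn here, read from left to right, is a 1,3-dipolar cycloaddition of a nitrile sulfide to a carbonyl group. This way round is one of two ways in which these two partners could add; calculation alone does not settle which way such partners take in an experiment.

For anyone planning this step, the questions are plain. How high is the barrier? How much does that number depend on the level used, on unchanged structures? The saddle point and the minima on both sides were optimised at B3LYP-D3(BJ)/def2-SVP, and every other level here is a single point on those structures. The level is B3LYP-D3(BJ)/def2-SVP in the gas phase, the energies are given in electronic energy and a barrier is counted from the separated molecules, unless something else is named.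

The geometry's own level gives a barrier of 7.1 kcal/mol in electronic energy above the separated molecules at B3LYP-D3(BJ)/def2-SVP in the gas phase. The next single point comes out at a barrier of 13.6 kcal/mol in electronic energy above the separated molecules at M06-2X/def2-TZVP//B3LYP-D3(BJ)/def2-SVP in the gas phase. The remaining one gives a barrier of 13.8 kcal/mol in electronic energy above the separated molecules at ωB97X-D/def2-TZVP//B3LYP-D3(BJ)/def2-SVP in the gas phase.

Now for the whole step, from the two partners to the ring. Here the calculation starts with a -18.4 kcal/mol reaction energy in electronic energy between the separate, relaxed molecules of the two sides at B3LYP-D3(BJ)/def2-SVP in the gas phase. Next comes a -24.6 kcal/mol reaction energy in electronic energy between the separate, relaxed molecules of the two sides at M06-2X/def2-TZVP//B3LYP-D3(BJ)/def2-SVP in the gas phase. The remaining single point gives a -23.9 kcal/mol reaction energy in electronic energy between the separate, relaxed molecules of the two sides at ωB97X-D/def2-TZVP//B3LYP-D3(BJ)/def2-SVP in the gas phase.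

Back to the barrier, and to the size of the shift at each level, since that is the figure a reader carries away from a paper. Going from B3LYP-D3(BJ)/def2-SVP to M06-2X/def2-TZVP//B3LYP-D3(BJ)/def2-SVP, in electronic energy in the gas phase, raises the barrier, counted from the separated molecules, by 6.5 kcal/mol. In the same way, going from B3LYP-D3(BJ)/def2-SVP to ωB97X-D/def2-TZVP//B3LYP-D3(BJ)/def2-SVP, in electronic energy in the gas phase, raises the barrier, counted from the separated molecules, by 6.7 kcal/mol.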